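Two paths open from one pair of starting structures, the diene `N#C/[CH:4]=[CH:6]/[CH:1]=[CH2:2]` and the thione `C1CC[C:7](=[S:9])CC1`. The chain of four carbons in the diene runs from C2, a methylene end, through C1 and C6 to C4, which carries the cyano group. As drawn, the diene has double bonds between C4 and C6 and between C1 and C2, and a single bond between C1 and C6. The thione offers its carbon C7, part of a cyclohexane ring, and its sulfur S9. Each end of the diene can take either atom of the thione, and that choice is the fork. In the sulfur at more substituted end path, `N#C/[CH:4]=[CH:6]/[CH:1]=[CH2:2].C1CC[C:7](=[S:9])CC1>>N#C[C@@H:4]1[CH:6]=[CH:1][CH2:2][C:7]2(CCCCC2)[S:9]1`, S9 goes to the carbon with the cyano group: C4-S9 forms and C2-C7 forms. In the sulfur at less substituted end path, `N#C/[CH:4]=[CH:6]/[CH:1]=[CH2:2].C1CC[C:7](=[S:9])CC1>>N#C[C@H:4]1[CH:6]=[CH:1][CH2:2][S:9][C:7]12CCCCC2`, S9 goes to the methylene end: C2-S9 forms and C4-C7 forms. Each product has a six-membered ring holding one sulfur atom. The ring of `N#C[C@@H:4]1[CH:6]=[CH:1][CH2:2][C:7]2(CCCCC2)[S:9]1` holds S9 between C4 and C7, while that of `N#C[C@H:4]1[CH:6]=[CH:1][CH2:2][S:9][C:7]12CCCCC2` holds S9 between C2 and C7. The remaining changes are common to both paths: C7-S9 drops to a single bond, C1-C6 rises to a double bond, and C2-C1 and C6-C4 each drop to a single bond.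

Three questions stand open. How far have the forming bonds come at each transition state, and how evenly? What barrier does each path have? And how is charge spread over the reacting atoms at each transition state?

Throughout, by bond order is meant the Wiberg bond order in the IAO basis, by charge the IAO charge, at B3LYP-D3(BJ)/def2-SVP. Take the sulfur at more substituted end path: the two forming bonds have made 34% of their change in bond order on average at the transition state of the sulfur at more substituted end path. On the other path, the two forming bonds have made 37% of their change in bond order on average at the transition state of the sulfur at less substituted end path, and C2-S9 is further along than C4-C7 at the transition state of the sulfur at less substituted end path. As for the place on the path, the transition state is early in both paths. The evenness of the two forming bonds comes next: the synchronicity at the transition state of the sulfur at more substituted end path, 0.88, is larger than that at the transition state of the sulfur at less substituted end path, 0.64.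

Now the energies. Energies are given in electronic energy at ωB97M-V/def2-TZVP//B3LYP-D3(BJ)/def2-SVP in the gas phase and a barrier is counted from the separated molecules, unless something else is named. Between the two ends of each path, the reaction energy in electronic energy between the separate, relaxed molecules of the two sides at ωB97M-V/def2-TZVP//B3LYP-D3(BJ)/def2-SVP in the gas phase on the sulfur at more substituted end path, -34.8 kcal/mol, and that on the sulfur at less substituted end path, -34.5 kcal/mol, are about the same. For the climb to the transition state, going from the sulfur at more substituted end path to the sulfur at less substituted end path lowers the barrier in electronic energy above the separated molecules at ωB97M-V/def2-TZVP//B3LYP-D3(BJ)/def2-SVP in the gas phase by 3.6 kcal/mol, from 15.7 kcal/mol to 12.1 kcal/mol. In the calculation, the sulfur at less substituted end path is favoured over the sulfur at more substituted end path, of the paths computed. Beside this, the barrier in electronic energy above the separated molecules at B3LYP-D3(BJ)/def2-SVP in the gas phase on the sulfur at less substituted end path, 5.4 kcal/mol, is lower than that on the sulfur at more substituted end path, 9.1 kcal/mol.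

What sets the two transition states apart in their charges? On the sulfur at more substituted end path, the ends of the diene carry a charge of -0.25 e on C2 at the transition state of the sulfur at more substituted end path and a charge of -0.15 e on C4. On the sulfur at less substituted end path, they carry a charge of -0.23 e on C2 at the transition state of the sulfur at less substituted end path and a charge of -0.21 e on C4. The atoms of the thione come next. The charge on C7 at the transition state of the sulfur at more substituted end path, -0.04 e, is more positive than that at the transition state of the sulfur at less substituted end path, -0.07 e. At the sulfur atom, the charge on S9 at the transition state of the sulfur at less substituted end path, 0.03 e, is more positive than that at the transition state of the sulfur at more substituted end path, -0.10 e. Does the charge on S9 at the transition state go along with the barrier in this pair?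

In this pair the lower barrier in electronic energy above the separated molecules at ωB97M-V/def2-TZVP//B3LYP-D3(BJ)/def2-SVP in the gas phase goes with the more positive charge on S9 at the transition state.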